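We start with the ring of atoms in which the bonds change at the saddle point, and we put the step on the board as drawn: `COC/[CH:8]=[CH:9]/[CH:4]=[CH:7]/C.C[C:1]#[C:3]C#N>>COC[C@@H:8]1[CH:9]=[CH:4][C@H:7](C)[C:3](C#N)=[C:1]1C`.

As drawn, from left to right, this step is a Diels-Alder reaction with an alkyne as the dienophile.

In the diene, C8 carries the methoxymethyl group and C7 a methyl group. In the alkyne, C1 carries a methyl group and C3 the cyano group. At the saddle point the reacting atoms form a ring of six atoms: C7, C4, C9, C8, C1 and C3. Two bonds form, C7-C3 and C8-C1. C4-C9 rises to a double bond, C7-C4 and C9-C8 each drop to a single bond, and the triple bond C3-C1 drops to a double bond.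

We take the saddle point and the minima on both sides from an optimisation at B3LYP-D3(BJ)/def2-SVP, and every other level here is a single point on those structures. How high is the barrier at the level of the optimisation? What number does each of the other levels put on this saddle point? And how far apart do those numbers stand?

The level is B3LYP-D3(BJ)/def2-SVP in the gas phase, the energies are given in electronic energy and a barrier is counted from the separated molecules, unless something else is named. The calculation gives a barrier of 16.1 kcal/mol at B3LYP-D3(BJ)/def2-SVP in the gas phase, in electronic energy, above the separated molecules. Next to it we write a barrier of 27.8 kcal/mol at B3LYP/def2-SVP//B3LYP-D3(BJ)/def2-SVP in the gas phase, in electronic energy, above the separated molecules. Beside that stands a barrier of 19.8 kcal/mol at B3LYP-D3(BJ)/def2-TZVP//B3LYP-D3(BJ)/def2-SVP in the gas phase, in electronic energy, above the separated molecules. A third single point brings a barrier of 21.6 kcal/mol at M06-2X/6-311+G(d,p)//B3LYP-D3(BJ)/def2-SVP in the gas phase, in electronic energy, above the separated molecules. The fourth brings a barrier of 23.6 kcal/mol at ωB97M-V/def2-TZVP//B3LYP-D3(BJ)/def2-SVP in the gas phase, in electronic energy, above the separated molecules.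

Now the reaction energies, taken level by level in the same order. For the optimisation itself we have a reaction energy of -60.1 kcal/mol at B3LYP-D3(BJ)/def2-SVP in the gas phase, in electronic energy, between the separate, relaxed molecules of the two sides. The first single point brings a reaction energy of -48.5 kcal/mol at B3LYP/def2-SVP//B3LYP-D3(BJ)/def2-SVP in the gas phase, in electronic energy, between the separate, relaxed molecules of the two sides. The second brings a reaction energy of -53.4 kcal/mol at B3LYP-D3(BJ)/def2-TZVP//B3LYP-D3(BJ)/def2-SVP in the gas phase, in electronic energy, between the separate, relaxed molecules of the two sides. The third brings a reaction energy of -60.5 kcal/mol at M06-2X/6-311+G(d,p)//B3LYP-D3(BJ)/def2-SVP in the gas phase, in electronic energy, between the separate, relaxed molecules of the two sides. The fourth brings a reaction energy of -62.1 kcal/mol at ωB97M-V/def2-TZVP//B3LYP-D3(BJ)/def2-SVP in the gas phase, in electronic energy, between the separate, relaxed molecules of the two sides.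

What separates each barrier from that of the optimisation? We begin with the dispersion term. At B3LYP-D3(BJ)/def2-SVP, in electronic energy, the D3(BJ) dispersion term lowers the barrier, counted from the separated molecules, by 11.7 kcal/mol. Next on the board, from B3LYP-D3(BJ)/def2-SVP to B3LYP-D3(BJ)/def2-TZVP//B3LYP-D3(BJ)/def2-SVP the barrier, counted from the separated molecules, rises by 3.7 kcal/mol; both barriers are in electronic energy in the gas phase. Turning to the following name on our list, from B3LYP-D3(BJ)/def2-SVP to M06-2X/6-311+G(d,p)//B3LYP-D3(BJ)/def2-SVP the barrier, counted from the separated molecules, rises by 5.5 kcal/mol; both barriers are in electronic energy in the gas phase. And for the remaining name, from B3LYP-D3(BJ)/def2-SVP to ωB97M-V/def2-TZVP//B3LYP-D3(BJ)/def2-SVP the barrier, counted from the separated molecules, rises by 7.5 kcal/mol; both barriers are in electronic energy in the gas phase.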